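`C/[N+:9]([CH2-:1])=[CH:5]/[C:6](C)=O.CS[C:4]#[C:2]C>>CS[C:4]1=[C:2](C)[CH2:1][N:9](C)[C@@H:5]1[C:6](C)=O`

`C/[N+:9]([CH2-:1])=[CH:5]/[C:6](C)=O.CC[C:4]#[C:2]C>>CC[C:4]1=[C:2](C)[CH2:1][N:9](C)[C@H:5]1[C:6](C)=O`

The two reactions drawn here belong to one class: read from left to right, each is a 1,3-dipolar cycloaddition of an azomethine ylide to an alkyne.

The methylthio member and the ethyl member start from one and the same azomethine ylide. Its three-atom unit runs C1, N9, C5: the methylene carbon C1 carries the negative charge, N9 carries the positive charge and a methyl group, and C5 is doubly bonded to N9 and bears an acetyl group through C6. Each alkyne has the triple bond C4-C2, with a methyl group on C2. Two bonds form in each reaction, C5-C4 and C1-C2, and none breaks as drawn. The triple bond C4-C2 becomes a double bond, and the carbon-nitrogen double bond of the ylide becomes a single bond, which leaves N9 neutral. The one group that is changed stands on C4, an atom that gains a bond: the methylthio member has a methylthio group there, attached through sulfur, and the ethyl member has an ethyl group, attached through its methylene carbon. Each product is a five-membered ring of C1, C2, C4, C5 and N9, with a methyl group on N9, an acetyl group on C5, a methyl group on C2 and the varied group on C4.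

Either member's barrier starts from the separated molecules; one set of geometries, from B3LYP-D3(BJ)/def2-SVP, serves both levels; the barriers are given in electronic energy, in the gas phase; which barrier is the lower is said only for gaps over 1.0 kcal/mol.

The methylthio member's barrier stands at 6.3 kcal/mol and the ethyl member's at 10.1 kcal/mol at M06-2X/def2-TZVP; between the two lies a gap of 3.8 kcal/mol, the methylthio member being the lower.

At ωB97M-V/def2-TZVP the barrier is 5.5 kcal/mol for the methylthio member and 9.2 kcal/mol for the ethyl member; between the two lies a gap of 3.7 kcal/mol, the methylthio member being the lower.

The methylthio member's barrier moves by -0.8 kcal/mol from M06-2X/def2-TZVP to ωB97M-V/def2-TZVP, the ethyl member's by -0.9 kcal/mol; the ethyl member's barrier less the methylthio member's makes a gap of +3.8 kcal/mol before the change and of +3.7 kcal/mol after, a move of 0.1 kcal/mol.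

Across 120 counted pairs of 121 reactions in this class, the median size of a barrier's move is 0.7 kcal/mol, that of a gap's move 0.2 kcal/mol; 0.3 kcal/mol or less is the move of eight gaps in ten; among the 74 pairs with a called gap at M06-2X/def2-TZVP the order is the same at ωB97M-V/def2-TZVP for 67, the other way round for none and too close to call for 7; this pair is among those counted.

If a further pair of this class is in question, the gap at ωB97M-V/def2-TZVP is estimated as the gap at M06-2X/def2-TZVP, plus or minus 0.3 kcal/mol in eight cases of ten; a barrier by itself moves by 0.7 kcal/mol in the median, at least twice as far as a gap (0.2 kcal/mol); the 0.3 kcal/mol comes from the spread of the gaps' moves and says nothing of the error of either level.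

This pair's gap moves by 0.1 kcal/mol, within the allowance of 0.3 kcal/mol; and the order stands: the lower barrier is the methylthio member's at M06-2X/def2-TZVP and at ωB97M-V/def2-TZVP.

How often such an estimate holds was counted on some computed cases of the class; for further cases it may hold less often.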